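`C[N-:7][N+:4]#[C:1]C(F)(F)F.CN(C)[CH:6]=[CH2:8]`

C1-C6 and N7-C8 are the two bonds that have to form in `C[N-:7][N+:4]#[C:1]C(F)(F)F.CN(C)[CH:6]=[CH2:8]>>CN(C)[C@H:6]1[C:1](C(F)(F)F)=[N:4][N:7](C)[CH2:8]1`. The step drawn here, read from left to right, is a 1,3-dipolar cycloaddition of a nitrile imine to an alkene. No bond breaks outright: every atom of each starting molecule stays attached to its old neighbours in the product.

The nitrile imine is a chain of three reacting atoms: C1, N4 and N7. C1 bears a trifluoromethyl group and is joined to N4 by a triple bond as drawn. N4 carries the positive formal charge and has nothing attached beyond its two neighbours, C1 and N7. N7 carries the negative formal charge and a methyl group. The alkene offers two reacting atoms, joined by a double bond. C6 bears a dimethylamino group and one hydrogen, and C8 is a methylene end with two hydrogens.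

The two ends of the chain take up the two ends of the alkene. C1 bonds to C6, the carbon with the amino group, and N7 bonds to C8, the methylene end. The opposite pairing, C1 to C8 and N7 to C6, is not the one drawn here. C1-N4 drops to a double bond, and C6-C8 drops to a single bond. At the saddle point the reacting atoms form a ring of five atoms.

The product is a neutral five-membered ring with its two nitrogens side by side and no formal charges. C6 now carries four different groups and is drawn as a single stereocentre.

Barriers from the separated molecules, in electronic energy, in the gas phase, on geometries optimised at B3LYP-D3(BJ)/def2-SVP. From M06-2X/def2-TZVP to ωB97M-V/def2-TZVP this step's barrier goes from 9.0 kcal/mol to 7.6 kcal/mol: by -1.4 kcal/mol. For that change the class's median is -1.2 kcal/mol over 173 steps computed alike; eight of ten lie between -1.7 kcal/mol and -0.7 kcal/mol; this step lies inside that span. Add the class's median to a barrier at M06-2X/def2-TZVP: in eight of ten or more of these steps the sum lay within 0.5 kcal/mol of the barrier at ωB97M-V/def2-TZVP; on a next step of the class allow for as much. For this step the sum is 7.8 kcal/mol and the barrier at ωB97M-V/def2-TZVP 7.6 kcal/mol: 0.2 kcal/mol apart, within the allowance.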